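Which bonds have to be made and broken in `[N-:6]=[N+:1]=[O:9].COC(OC)[C:5](C)=[CH2:4]>>COC(OC)[C@:5]1(C)[N:6]=[N:1][O:9][CH2:4]1`?

O9-C4 and N6-C5 are the two bonds to make, and no bond breaks in the drawing. As drawn, from left to right, this step is a 1,3-dipolar cycloaddition of nitrous oxide to an alkene. Let us take the two sides one molecule at a time. On the left stands nitrous oxide, a chain of three atoms: N6 at one end with a formal negative charge, N1 in the middle with a formal positive charge, and O9 at the other end. N1 is the only partner of O9 and of N6. Next to it stands the alkene, with its double bond between C4 and C5. C4 is a methylene end with two hydrogens. C5 bears a methyl group and a dimethoxymethyl group, whose carbon has one hydrogen and two methoxy groups. On the right stands a single molecule, a five-membered ring that runs C5, N6, N1, O9, C4 and back to C5. O9-N1 drops to a single bond, and C4-C5 drops to a single bond. The one double bond of the ring lies between N6 and N1, and the ring carries no formal charges. C5 is a stereocentre in the product, with the methyl group, the dimethoxymethyl group, N6 and C4 as its four partners, and one of the two mirror forms is drawn.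

Reaction energies are differences between the separate, relaxed molecules of the two sides; electronic energies in the gas phase are used throughout; both levels are run on one set of geometries, from B3LYP-D3(BJ)/def2-SVP. The reaction energy of this step is -9.3 kcal/mol at B3LYP-D3(BJ)/def2-SVP, -13.2 kcal/mol at ωB97M-V/def2-TZVP; that is a shift of -3.9 kcal/mol. In this class, with 284 steps counted, the median shift is -4.8 kcal/mol and eight of ten fall between -6.0 kcal/mol and -3.9 kcal/mol; among those counted, this step lies at the upper end of that span. With a further step of this class in hand, its reaction energy at B3LYP-D3(BJ)/def2-SVP less 4.8 kcal/mol stands for the one at ωB97M-V/def2-TZVP, with a margin of 1.2 kcal/mol (how far that span reaches from its median); it is the shift's spread that the margin measures: how near either level comes to the true value is another matter. This step by the rule: -9.3 kcal/mol less 4.8 kcal/mol comes to -14.1 kcal/mol; at ωB97M-V/def2-TZVP the calculation gives -13.2 kcal/mol, a gap of 0.9 kcal/mol, inside the margin; without the median shift the two values lie 3.9 kcal/mol apart.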